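`CO[C:7]1=[N:5][C@H:1](c2cccc(F)c2)[CH2:4]1>>CO[C:7](/[N:5]=[CH:1]/c1cccc(F)c1)=[CH2:4]`

`CO[C:7]1=[N:5][C@H:1](C2OCCO2)[CH2:4]1>>CO[C:7](/[N:5]=[CH:1]/C1OCCO1)=[CH2:4]`

Each of the two reactions drawn here, read from left to right, is a four-electron ring opening of a 1-azetine.

The single change between the two structures is the group on C1: the 3-fluorophenyl member carries a benzene ring with a fluorine atom meta to the point of attachment, and the 1,3-dioxolan-2-yl member carries a saturated five-membered ring with two oxygen atoms, attached through the carbon between them. Everything else in the two molecules is identical. Each reactant is a four-membered ring of C1, N5, C7 and C4. C1 bears a hydrogen and the varied group, C4 is a methylene carbon, and C7 carries a methoxy group and is doubly bonded to N5. In both reactions the C4-C1 bond breaks and the ring opens. The C7-N5 bond drops to a single bond, while the N5-C1 bond and the C4-C7 bond each rise to a double bond. C1 is one end of the breaking bond, so the varied group stands directly on a reacting atom. Each product is an open chain in which C4 is a terminal methylene carbon, C7 an alkene carbon bearing the methoxy group, and C1 an imine carbon bearing a hydrogen and the varied group.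

A gap is called only where it is larger than 1.0 kcal/mol; the zero of both barriers is the reactant at its lowest located minimum; the kind of energy and the level stay the same throughout: electronic energy, at B3LYP-D3(BJ)/def2-SVP; no structure is optimised anew in the solvent model: the geometries are the gas-phase ones.

For the 3-fluorophenyl member the barrier in the gas phase is 29.0 kcal/mol, for the 1,3-dioxolan-2-yl member it is 38.1 kcal/mol: the two lie 9.1 kcal/mol apart, and the 3-fluorophenyl member has the lower barrier.

The barriers in a conductor-like polarizable continuum model of acetonitrile are 29.7 kcal/mol for the 3-fluorophenyl member and 38.0 kcal/mol for the 1,3-dioxolan-2-yl member; the 3-fluorophenyl member's is the lower by 8.3 kcal/mol.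

Going from the gas phase to the conductor-like model of acetonitrile, the barrier of the 3-fluorophenyl member moves by +0.7 kcal/mol, that of the 1,3-dioxolan-2-yl member by -0.1 kcal/mol; the gap, the 1,3-dioxolan-2-yl member's barrier less the 3-fluorophenyl member's, goes from +9.1 kcal/mol to +8.3 kcal/mol: a move of 0.8 kcal/mol.

Among 399 counted pairs that 336 reactions of the class form, by size, the median move is 0.4 kcal/mol for a barrier and 0.4 kcal/mol for a gap, and eight gaps of ten move by 0.9 kcal/mol or less; 266 of the pairs have a gap that is called in the gas phase: in the conductor-like model of acetonitrile the order is kept in 248 of these, turned round in none and too close to call in 18; this pair is one of those counted.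

For a further pair of this class, carry the gap over from the gas phase to the conductor-like model of acetonitrile unchanged and allow 0.9 kcal/mol, which covers eight cases of ten; the barriers themselves move no further in this class: 0.4 kcal/mol in the median against 0.4 kcal/mol; the 0.9 kcal/mol comes from the spread of the gaps' moves and says nothing of the error of the continuum model.

For this pair the gap's move is 0.8 kcal/mol: within the 0.9 kcal/mol that covers eight cases of ten; the pair's order holds: the 3-fluorophenyl member has the lower barrier in the gas phase and in the conductor-like model of acetonitrile.

How often such an estimate holds was counted on some computed cases of the class; for further cases it may hold less often.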